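Which bonds have to be made and broken here? Read them off the labelled step: `CO/[CH:8]=[CH:9]/COC/[CH:2]=[CH:7]/[CH:3]=[CH:4]/Cl>>CO[C@H:8]1[C@@H:9]2COC[C@H:2]2[CH:7]=[CH:3][C@H:4]1Cl`. Two bonds form, C2-C9 and C4-C8. What about breaking? In the drawing, no atom loses its link to a neighbour: C2-C7, C3-C4 and C9-C8 each drop to a single bond, and C7-C3 rises to a double bond. The step drawn here, read from left to right, is an intramolecular Diels-Alder reaction.

Now look at what you are given. The run C2, C7, C3, C4 carries two double bonds, with the chlorine on C4. The third double bond is C9-C8, with the methoxy group on C8. C2 and C9 are tied to each other by a chain of two methylene groups around one oxygen. In the product, C2, C7, C3, C4, C8 and C9 make a six-membered ring, and C2 and C9 also belong to a five-membered ring that holds the oxygen.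

The saddle point has the trans shape, and it was optimised, with the minima on both sides, at B3LYP-D3(BJ)/def2-SVP in gas phase. Every other level you will meet today is a single point on those structures. So two questions are open. How high is this saddle point above the reactant? And how far does that number differ from level to level?

One convention comes ahead of any energy: what follows is electronic energy at B3LYP-D3(BJ)/def2-SVP in the gas phase, with each barrier counted from the reactant at its lowest located minimum, wherever nothing else is named. The geometry's own level gives a 28.3 kcal/mol barrier above the reactant at its lowest located minimum, in electronic energy at B3LYP-D3(BJ)/def2-SVP in the gas phase. The first single point shows a 36.4 kcal/mol barrier above the reactant at its lowest located minimum, in electronic energy at B3LYP/6-31G(d)//B3LYP-D3(BJ)/def2-SVP in the gas phase. Keep the basis set of the geometry's own level and you have a 26.1 kcal/mol barrier above the reactant at its lowest located minimum, in electronic energy at PBE0-D3(BJ)/def2-SVP//B3LYP-D3(BJ)/def2-SVP in the gas phase. Stay with that functional on its second basis set and you have a 28.2 kcal/mol barrier above the reactant at its lowest located minimum, in electronic energy at PBE0-D3(BJ)/def2-TZVP//B3LYP-D3(BJ)/def2-SVP in the gas phase. The last single point carries a 33.3 kcal/mol barrier above the reactant at its lowest located minimum, in electronic energy at ωB97X-D/6-311+G(d,p)//B3LYP-D3(BJ)/def2-SVP in the gas phase.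

What about the far end of the path? Here the geometry's own level gives a reaction energy of -28.2 kcal/mol between the reactant and the product, each at its lowest located minimum, in electronic energy at B3LYP-D3(BJ)/def2-SVP in the gas phase. Take the levels in the same order, and you meet a reaction energy of -21.3 kcal/mol between the reactant and the product, each at its lowest located minimum, in electronic energy at B3LYP/6-31G(d)//B3LYP-D3(BJ)/def2-SVP in the gas phase. Next stands a reaction energy of -37.5 kcal/mol between the reactant and the product, each at its lowest located minimum, in electronic energy at PBE0-D3(BJ)/def2-SVP//B3LYP-D3(BJ)/def2-SVP in the gas phase. Then comes a reaction energy of -32.4 kcal/mol between the reactant and the product, each at its lowest located minimum, in electronic energy at PBE0-D3(BJ)/def2-TZVP//B3LYP-D3(BJ)/def2-SVP in the gas phase. The last entry is a reaction energy of -32.1 kcal/mol between the reactant and the product, each at its lowest located minimum, in electronic energy at ωB97X-D/6-311+G(d,p)//B3LYP-D3(BJ)/def2-SVP in the gas phase.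

Back to the saddle point, then. How far does each barrier lie from the one at the geometry's own level? Go through the four levels once more, in the same order. From B3LYP-D3(BJ)/def2-SVP to B3LYP/6-31G(d)//B3LYP-D3(BJ)/def2-SVP the barrier, counted from the reactant at its lowest located minimum, rises by 8.1 kcal/mol; both barriers are in electronic energy in the gas phase. For the next level in line, from B3LYP-D3(BJ)/def2-SVP to PBE0-D3(BJ)/def2-SVP//B3LYP-D3(BJ)/def2-SVP the barrier, counted from the reactant at its lowest located minimum, falls by 2.2 kcal/mol; both barriers are in electronic energy in the gas phase. With the second basis set, from B3LYP-D3(BJ)/def2-SVP to PBE0-D3(BJ)/def2-TZVP//B3LYP-D3(BJ)/def2-SVP the barrier, counted from the reactant at its lowest located minimum, moves by 0.1 kcal/mol: the two values count as about the same; both barriers are in electronic energy in the gas phase. And for the last of the four, from B3LYP-D3(BJ)/def2-SVP to ωB97X-D/6-311+G(d,p)//B3LYP-D3(BJ)/def2-SVP the barrier, counted from the reactant at its lowest located minimum, rises by 5.0 kcal/mol; both barriers are in electronic energy in the gas phase.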